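What does this step do to its atoms, and how high is its barrier?

Let us take it from the drawing: `C[N-:7][N+:5]#[C:4]C(F)(F)F.CC[C:1]#[CH:6]>>CC[c:1]1[n:7](C)[n:5][c:4](C(F)(F)F)[cH:6]1`. As drawn, from left to right, this step is a 1,3-dipolar cycloaddition of a nitrile imine to an alkyne.

Look at the reacting atoms of the first molecule, `C[N-:7][N+:5]#[C:4]C(F)(F)F`. C4 carries a trifluoromethyl group and is drawn with a triple bond to N5. N5 bears the formal positive charge and has no substituent of its own. Its neighbour N7 bears the formal negative charge and a methyl group. This gives a chain of three atoms, C4, N5 and N7, with a group at each end and none at the centre.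

The second molecule, `[CH:6]#[C:1]CC`, is a terminal alkyne. Its triple bond joins C1 and C6. C1 carries an ethyl group, and C6 is the terminal carbon, with its hydrogen.

Two bonds form, and each joins one end of the chain to one end of the alkyne. C4-C6 is a new bond between the carbon with the trifluoromethyl group and the carbon with the hydrogen. N7-C1 is a new bond between the nitrogen with the methyl group and the carbon with the ethyl group. C4-N5 and C6-C1, both drawn triple in the reactants, become ring bonds.

The product, `CCc1cc(C(F)(F)F)nn1C`, is a pyrazole, a ring of five atoms with no formal charges. Each substituent stays on the atom that carried it, and the ethyl and methyl groups now stand on neighbouring ring atoms.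

Barriers from the separated molecules, in electronic energy, in the gas phase, on geometries optimised at B3LYP-D3(BJ)/def2-SVP. This step's barrier reads 3.5 kcal/mol at B3LYP-D3(BJ)/def2-SVP and 6.6 kcal/mol at B3LYP-D3(BJ)/def2-TZVP, a move by +3.1 kcal/mol. For that change the class's median is +2.5 kcal/mol over 103 steps computed alike; eight of ten lie between +2.0 kcal/mol and +3.6 kcal/mol; this step lies inside that span. The barrier at B3LYP-D3(BJ)/def2-SVP with the class's median added came within 1.1 kcal/mol of the barrier at B3LYP-D3(BJ)/def2-TZVP in eight of ten or more of these steps: allow for as much on a next step of the class. Held against this step: the sum, 6.0 kcal/mol, lies 0.6 kcal/mol from the barrier at B3LYP-D3(BJ)/def2-TZVP, 6.6 kcal/mol: inside the allowance.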